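`c1ccc([C:5]2=[N:1][C@H:6](c3ccccn3)[CH2:2]2)cc1`

Notes to self on the azetine-type ring opening, for when I have forgotten it all. Both paths share their skeleton and their bond list. The ring in the starting structure has four atoms, one of them nitrogen. By label: C5 bears the phenyl group and is double-bonded to N1, C6 bears the pyridine ring, and C2 is the methylene joining C5 and C6. Whenever I talk about bonds changing, by bond order is meant the Wiberg bond order in the IAO basis, at B3LYP-D3(BJ)/def2-SVP.

One bond breaks: C2-C6. Reading the drawings, C2-C5 rises to a double bond, N1-C6 rises to a double bond, and C5-N1 drops to a single bond. The product on either path is an open chain: the methylene end C2 on C5, which keeps its phenyl group, then N1, then C6 with its pyridine ring.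

Written out, the Z-imine path is `c1ccc([C:5]2=[N:1][C@H:6](c3ccccn3)[CH2:2]2)cc1>>c1ccc([C:5](/[N:1]=[CH:6]\c2ccccn2)=[CH2:2])cc1` and the E-imine path is `c1ccc([C:5]2=[N:1][C@@H:6](c3ccccn3)[CH2:2]2)cc1>>c1ccc([C:5](/[N:1]=[CH:6]/c2ccccn2)=[CH2:2])cc1`. The bond list gives no fork at all here. The fork lies in the name of the new imine, Z on one path and E on the other. The two drawn reactants carry opposite senses at the stereocentre C6 and are mirror images, but either enantiomer can take either path.

Questions to keep open. How long is the breaking bond at each transition state? Where along the path does each transition state sit? How high is each barrier, and how far apart are the two? Where does each product end up relative to its reactant?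

Z-imine path: the optimised saddle point has C2-C6 at 2.16 Å at the Z-imine transition state. E-imine path: the optimised saddle point has C2-C6 at 2.10 Å at the E-imine transition state. As for the position along the path, the transition state is central in both paths.

Now the energies, and the convention for them: what follows is electronic energy at ωB97M-V/def2-TZVP on geometries from B3LYP-D3(BJ)/def2-SVP in the gas phase wherever nothing else is named, with each barrier counted from the reactant at its lowest located minimum. Setting the two paths side by side, going from the Z-imine path to the E-imine path lowers the barrier in electronic energy above the reactant at its lowest located minimum at ωB97M-V/def2-TZVP//B3LYP-D3(BJ)/def2-SVP in the gas phase by 6.5 kcal/mol, from 39.2 kcal/mol to 32.7 kcal/mol. On that comparison, the E-imine path is favoured over the Z-imine path, of the paths computed.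

What sets the two saddle points apart? The one bond to compare is the breaking one, and in the optimised structures C2-C6 at the E-imine transition state, 2.10 Å, is shorter than that bond at the Z-imine transition state, 2.16 Å.

Then the two ends of each path, reactant against product. Here the reaction energy in electronic energy between the separate, relaxed molecules of the two sides at ωB97M-V/def2-TZVP//B3LYP-D3(BJ)/def2-SVP in the gas phase on the E-imine path, -1.3 kcal/mol, is lower than that on the Z-imine path, 3.5 kcal/mol.

One more pair for these notes, the barriers from the geometry calculation: the barrier in electronic energy above the reactant at its lowest located minimum at B3LYP-D3(BJ)/def2-SVP in the gas phase on the E-imine path, 28.5 kcal/mol, is lower than that on the Z-imine path, 34.7 kcal/mol.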